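I begin with what the forecaster could see. It had the two drawn structures, the list of bonds that change, the level and the medium. It had no number from any calculation.

I read the drawing myself. The reactant is `[H]/N=[CH:7]/[N:9](O)/[C:2](N)=[N:4]/O`. The product is `[H]/N=[CH:7]/[N:4](O)/[C:2](N)=[N:9]\O`. C7 is the imine carbon of the migrating group. In the reactant it is bonded to N9, and N9 carries a hydroxyl group. N4 is the oxime nitrogen on C2, and it carries a hydroxyl group too. C2 holds an amino group. Between the two pictures C7-N4 forms. N9-C7 breaks. The reacting atoms C7, N9, C2 and N4 form a ring of four atoms at the transition state.

Now the forecaster's reasoning. The forecaster reasoned that both nitrogens bear a hydroxyl group and that the two sides should therefore be close in energy. From that it expected a central transition state. It also expected the forming and the breaking bond to be stretched to the same length, beyond an ordinary carbon-nitrogen single bond. The forecaster pictured the lone pair of N4 attacking C7. It thought that the imine nitrogen on C7 could take up electron density. The forecaster judged that the effects of the two hydroxyl groups would roughly cancel. For the barrier the forecaster argued that the small ring should be costly. It guessed a height above a bond rotation but below a homolytic cleavage.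

I commit to that and turn to the geometry. The saddle point shows 1.58 Å for C7-N4 and 1.77 Å for N9-C7 at the transition state. I want bond orders next, and I fix their meaning: the bond orders are of Wiberg's kind, in the IAO basis and the charges are IAO charges, at B3LYP-D3(BJ)/def2-SVP on the data set's geometries. For the two bonds to C7 the calculation gives a bond order of 0.75 for C7-N4 at the transition state and a bond order of 0.55 for N9-C7. On how far each has come: C7-N4 has made 62% of its change in bond order, and N9-C7 has made 54% of its change in bond order. The two bonds to C2 belong to the ring as well, and the calculation gives a bond order of 1.21 for N9-C2 and a bond order of 1.36 for C2-N4. The calculation also gives a synchronicity of 0.93 at the transition state.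

Now I need energies, and a convention for them: the level is B3LYP-D3/TZVP in the gas phase and the energies are given in electronic energy, unless something else is named; a barrier is counted from the reactant as the data set optimised it on its own. The energies are the RGD1 data set's own, at B3LYP-D3/TZVP; the set assigned the saddle point to this reaction with a trained classifier and reports no path followed from it at a DFT level; bond orders and charges are ours, at B3LYP-D3(BJ)/def2-SVP on the data set's geometries. For the forward direction the calculation gives a 45.3 kcal/mol barrier in electronic energy at B3LYP-D3/TZVP in the gas phase (above the reactant as the data set optimised it on its own). For the balance of the two sides it gives a reaction energy of 0.0 kcal/mol in electronic energy at B3LYP-D3/TZVP in the gas phase (between the molecules of the two sides, each as the data set optimised it on its own). For the way back it gives a 45.3 kcal/mol reverse barrier in electronic energy at B3LYP-D3/TZVP in the gas phase (above the product as the data set optimised it on its own).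

I go through the guesses one at a time. On the look of the saddle point: the blind forecast that the transition state would be central holds: the transition state is central. On the forming bond: the blind forecast of 1.95 Å for C7-N4 at the transition state came out 0.37 Å too long. On the breaking bond: the forecast of 1.95 Å for N9-C7 came out 0.18 Å too long. On the height: the blind forecast of 33.0 kcal/mol for the barrier in electronic energy at B3LYP-D3/TZVP in the gas phase (above the reactant as the data set optimised it on its own) came out 12.3 kcal/mol too low.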